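Which groups sit on or next to the reacting atoms? The step as drawn is `[CH2:8]=[CH:6][CH:9]=[CH2:4].O=C/[CH:3]=[CH:7]/C(F)(F)F>>O=C[C@H:3]1[CH2:8][CH:6]=[CH:9][CH2:4][C@@H:7]1C(F)(F)F`. The four-carbon chain `[CH2:8]=[CH:6][CH:9]=[CH2:4]` is butadiene: C8 and C4 are its methylene ends, C6 and C9 its inner carbons with one hydrogen each, and nothing beyond hydrogen sits on any of the four. The partner `O=C/[CH:3]=[CH:7]/C(F)(F)F` is an aldehyde with a carbon-carbon double bond between C3 and C7. Each of these two carbons has one hydrogen and one group: a formyl group on C3 and a trifluoromethyl group on C7, trans across that double bond as drawn.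

As drawn, from left to right, this step is a Diels-Alder reaction.

Which bonds are new on the product side? Two bonds form: C8-C3 forms between a methylene end of the diene and the carbon with the formyl group, and C4-C7 forms between the other methylene end and the carbon with the trifluoromethyl group.

What becomes of the drawn carbon-carbon double bonds? C8-C6 drops to a single bond, C9-C4 drops to a single bond, and C3-C7 drops to a single bond. C6-C9 rises to a double bond.

What stands on the product side? The product `O=C[C@H:3]1[CH2:8][CH:6]=[CH:9][CH2:4][C@@H:7]1C(F)(F)F` is a cyclohexene, a ring of six carbons in the order C3, C8, C6, C9, C4, C7. The substituted ring carbons C3 and C7 are neighbours, and both are stereocentres as drawn.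

One set of geometries, optimised at B3LYP-D3(BJ)/def2-SVP, serves both levels; each reaction energy is taken between the separate, relaxed molecules of the two sides; all energies are electronic energies in the gas phase.

The reaction energy of this step is -40.3 kcal/mol at B3LYP/def2-SVP, -49.6 kcal/mol at B3LYP-D3(BJ)/def2-SVP: a shift of -9.3 kcal/mol.

Among the 4,069 steps counted for this class, the shift has its median at -9.3 kcal/mol; -11.3 kcal/mol to -7.7 kcal/mol holds eight of ten; this step, one of those counted, lies inside that span.

As to a further step of the class, the class's rule gives that step's reaction energy at B3LYP-D3(BJ)/def2-SVP as the one at B3LYP/def2-SVP less 9.3 kcal/mol, give or take 2.0 kcal/mol, that span's farthest reach from its median; such a margin covers the move from one level to the other and says nothing of the error left at the second.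

Worked on this step, -40.3 kcal/mol less 9.3 kcal/mol makes -49.6 kcal/mol: the value at B3LYP-D3(BJ)/def2-SVP, to the tenth.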